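Start with what you can read off the drawing: `C=C(c1ccc(C(F)(F)F)cc1)/[CH:5]=[CH:6]\[CH:9]=[CH:1]/[CH3:3]` and its partner `C=C(c1ccccc1Cl)/[CH:5]=[CH:6]\[CH:9]=[CH:1]/[CH3:3]`. Along the chain you meet C3, a methyl carbon carrying H3, then C1, C9, C6 and C5. C5 is the atom that receives H3. What sits beside it? A carbon bearing a methylene end and an aryl ring. The group that varies stands on no atom that gains or loses a bond; it stands on the neighbour of C5.

Which bonds must change? H3-C5 forms and H3-C3 breaks. C3-C1 and C9-C6 each rise to a double bond, while C1-C9 and C6-C5 each drop to a single bond. And what differs between the two molecules? One carries the 4-(trifluoromethyl)phenyl ring, with the trifluoromethyl group opposite the point of attachment. The other carries the 2-chlorophenyl ring, with the chlorine right beside the point of attachment.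

What would a forecaster make of this from the structures alone? The forecaster reasoned that the character of the ring should matter only weakly in this shift. The forecaster expected the trifluoromethyl ring to stay conjugated with the alkene. It expected the chlorine to twist its ring out of that conjugation. The forecaster reasoned that the flat ring would make up better for the conjugation lost at C5, but it reasoned that the twisted ring would have less to lose. These opposing effects should nearly cancel, and the two barriers should come out about the same. Any gap left over should slightly favour the 2-chlorophenyl member.

What follows is electronic energy at ωB97M-V/def2-TZVP on geometries from B3LYP-D3(BJ)/def2-SVP in the gas phase wherever nothing else is named, with each barrier counted from the reactant at its lowest located minimum. The blind forecast that the two barriers would come out about the same does not hold: the barrier in electronic energy above the reactant at its lowest located minimum at ωB97M-V/def2-TZVP//B3LYP-D3(BJ)/def2-SVP in the gas phase for the 4-(trifluoromethyl)phenyl member, 40.0 kcal/mol, is lower than that for the 2-chlorophenyl member, 41.4 kcal/mol. On the spacing of the two, the blind forecast of 0.5 kcal/mol for the gap between the two barriers in electronic energy above the reactant at its lowest located minimum at ωB97M-V/def2-TZVP//B3LYP-D3(BJ)/def2-SVP in the gas phase came out 0.9 kcal/mol too small. Now the effect of the swap itself: the barrier in electronic energy above the reactant at its lowest located minimum at ωB97M-V/def2-TZVP//B3LYP-D3(BJ)/def2-SVP in the gas phase of the 2-chlorophenyl member lies 1.4 kcal/mol above that of the 4-(trifluoromethyl)phenyl member.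

What do you find at the transition state? The bond orders are of Wiberg's kind, in the IAO basis and the charges are IAO charges, at B3LYP-D3(BJ)/def2-SVP. Take the two bonds to H3, the one at C5 beside the changed carbon and the one at C3. H3-C3 and H3-C5 are about equally far along at the transition state of the 4-(trifluoromethyl)phenyl member, and H3-C3 and H3-C5 are about equally far along at the transition state of the 2-chlorophenyl member. Where does the saddle point stand on the path? The transition state is central in both members. And the reacting atoms, member against member? The two members are about the same in the share of its change in bond order that H3-C5 has made, the share of its change in bond order that H3-C3 has made, the charge on H3, the charge on C3 and the charge on C5, all at the transition state.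

Where does the step end? The reaction energy in electronic energy between the separate, relaxed molecules of the two sides at ωB97M-V/def2-TZVP//B3LYP-D3(BJ)/def2-SVP in the gas phase for the 4-(trifluoromethyl)phenyl member, 2.5 kcal/mol, and that for the 2-chlorophenyl member, 1.5 kcal/mol, are about the same.

Finally, what of the barriers at the level of the geometries themselves? The barrier in electronic energy above the reactant at its lowest located minimum at B3LYP-D3(BJ)/def2-SVP in the gas phase for the 4-(trifluoromethyl)phenyl member, 37.9 kcal/mol, is lower than that for the 2-chlorophenyl member, 39.5 kcal/mol.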